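I start at the reactant end of the path, with the step as drawn: `c1ccc(Cc2cc[n:5][c:8]([N:7]=[N+:2]=[N-:1])c2)cc1>>c1ccc(Cc2cc[n:5]3[n:1][n:2][n:7][c:8]3c2)cc1`. As drawn, from left to right, this step is an azide-tetrazole ring closure. I read the left side now. The six-membered ring holds one nitrogen, N5. C8 is bonded to N5 and carries a chain of three nitrogens: N7, N2, N1. C8-N7 is drawn as a single bond, and double bonds link N7 to N2 and N2 to N1. N2 carries a formal positive charge. N1 is the terminal atom of the chain and carries a formal negative charge. A benzyl group stands on another ring carbon, with one ring carbon between it and C8. None of its atoms has a label, so I set it aside.

Now the right side. The product as drawn has a five-membered ring fused to the six-membered ring. Four of its atoms are nitrogen and one is carbon. I trace it by label: N5, N1, N2, N7, C8, and back to N5. N7 stays bonded to C8, and N2 stays between N7 and N1. The new bond joins N1 to N5, so N5-N1 forms.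

I need a gauge for the bonds. By bond order is meant the Wiberg bond order in the IAO basis, by charge the IAO charge. C8-N7 and N2-N1 change in bond order, and N5-N1 is the bond I will watch. I need a scale for the energies as well. The level is B3LYP-D3(BJ)/def2-SVP in the gas phase and the energies are given in electronic energy, unless something else is named; a barrier is counted from the minimum at the reactant end of the path.

How many stages does the path have? The path has a single stage. Where does the transition state lie? The transition state comes at 47% of the stretch of the path in which the bonds change. The atoms to look at there are N5 and N1. At 47% of the stretch of the path in which the bonds change the electronic energy at B3LYP-D3(BJ)/def2-SVP in the gas phase is 20.2 kcal/mol above the minimum at the reactant end of the path, with N5-N1 at 1.99 Å (bond order 0.44). The climb to the saddle point comes out as a barrier in electronic energy above the minimum at the reactant end of the path at B3LYP-D3(BJ)/def2-SVP in the gas phase that comes to 20.2 kcal/mol. Beside it stands a barrier in electronic energy above the minimum at the reactant end of the path at ωB97M-V/def2-TZVP//B3LYP-D3(BJ)/def2-SVP in the gas phase that comes to 19.7 kcal/mol.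

Is this saddle point early or late? Judged by how far the bond changes have come, the transition state is early. Where does N5-N1 reach its midpoint? N5-N1 is half changed at 60% of the stretch of the path in which the bonds change. I stay with N5 and N1 and move on along the path. At 76% of the stretch of the path in which the bonds change the electronic energy at B3LYP-D3(BJ)/def2-SVP in the gas phase is 15.3 kcal/mol above the minimum at the reactant end of the path, with N5-N1 at 1.68 Å (bond order 0.81). At 76% of that stretch the path is not yet at its end: the energy there lies 14.6 kcal/mol above the minimum at the product end of the path. The calculation puts the whole step at a 0.7 kcal/mol reaction energy in electronic energy between the minima at the two ends of the path at B3LYP-D3(BJ)/def2-SVP in the gas phase. This step's reaction energy is better taken from ωB97M-V/def2-TZVP, which on the same geometries gives -5.0 kcal/mol. In electronic energy the step is therefore downhill, not uphill.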